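`CC(C)C/[CH:8]=[CH:3]/[CH2:6][SiH:7](C)C>>CC(C)C[C@H:8]([CH:3]=[CH2:6])[SiH:7](C)C`

`C[SiH:7](C)[CH2:6]/[CH:3]=[CH:8]/c1ccc(Br)cc1>>C[SiH:7](C)[C@@H:8](c1ccc(Br)cc1)[CH:3]=[CH2:6]`

As drawn, from left to right, either reaction is a 1,3-silyl shift of an allylsilane.

Common to the isobutyl member and the 4-bromophenyl member is the reacting frame. Each reactant is an allylsilane: the silicon Si7 carries one hydrogen and two methyl groups and is bonded to the methylene carbon C6, C6 is bonded to C3, and C3 is joined by a trans double bond to C8, which carries one hydrogen and the varied group. In both reactions the bond Si7-C8 forms and the bond Si7-C6 breaks; in the same step C3-C8 drops to a single bond and C6-C3 rises to a double bond. The one group that is changed stands on C8, a reacting atom that gains a bond to silicon. In the isobutyl member it is a saturated four-carbon group, attached through its methylene carbon, whose neighbouring carbon bears two methyl groups. In the 4-bromophenyl member it is a benzene ring attached directly to C8, with bromine on the ring carbon para to that attachment. Each product has a terminal vinyl group, made up of C3 and C6, on C8. In each product C8 is a stereocentre bearing Si7, hydrogen, that vinyl group and the varied group.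

Which barrier is the lower is said only for gaps over 1.0 kcal/mol; a barrier means, for both members, the height above the reactant at its lowest located minimum; one set of geometries, from the gas phase, serves both media; the kind of energy and the level stay the same throughout: electronic energy, at B3LYP-D3(BJ)/def2-SVP. In the gas phase, the isobutyl member has a barrier of 51.3 kcal/mol and the 4-bromophenyl member one of 47.8 kcal/mol: the two lie 3.5 kcal/mol apart, and the 4-bromophenyl member has the lower barrier. In a conductor-like polarizable continuum model of acetonitrile the barrier is 50.7 kcal/mol for the isobutyl member and 46.3 kcal/mol for the 4-bromophenyl member: the 4-bromophenyl member has the lower barrier, by 4.4 kcal/mol. The barriers move by -0.6 kcal/mol for the isobutyl member and by -1.5 kcal/mol for the 4-bromophenyl member between the gas phase and the conductor-like model of acetonitrile; the 4-bromophenyl member's barrier less the isobutyl member's makes a gap of -3.5 kcal/mol before the change and of -4.4 kcal/mol after, a move of 0.9 kcal/mol. For the 245 pairs counted in this class, which 186 reactions make up, the median size of a barrier's move is 1.1 kcal/mol, that of a gap's move 0.3 kcal/mol; 0.9 kcal/mol or less is the move of eight gaps in ten; the order that is called in the gas phase, in 158 pairs, stands in the conductor-like model of acetonitrile in 152, is turned round in none and is too close to call in 6; this pair is among those counted. As for a further pair of this class, carry the gap over from the gas phase to the conductor-like model of acetonitrile unchanged and allow 0.9 kcal/mol, which covers eight cases of ten; a barrier by itself moves by 1.1 kcal/mol in the median, at least twice as far as a gap (0.3 kcal/mol); none of these numbers says how accurate the continuum model is. This pair's gap moves by 0.9 kcal/mol, within the allowance of 0.9 kcal/mol; and the order stands: the lower barrier is the 4-bromophenyl member's in the gas phase and in the conductor-like model of acetonitrile.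

How often such an estimate holds was counted on some computed cases of the class; for further cases it may hold less often.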